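Let us put the step on the board: `C1C[N+:6]([O-:4])=[CH:2]C1.CC(=O)OCC[C:9]#[CH:5]>>CC(=O)OCC[C:9]1=[CH:5][O:4][N:6]2CCC[C@H:2]21`. On the left stands `[O-:4][N+:6]1=[CH:2]CCC1`, a five-membered ring. Its N6 carries O4 and a double bond to C2, and C2 bears one hydrogen. N6 has a formal plus charge and O4 a formal minus charge. Its partner is `[CH:5]#[C:9]CCOC(C)=O`. Here C5 is the terminal carbon with its hydrogen, and C9 carries a chain of two methylene groups that ends in the ester group. On the right, C2-C9 forms and O4-C5 forms. A second ring closes through C2, C9, C5, O4 and N6, C5-C9 drops from a triple to a double bond, and C2-N6 drops to a single bond.

The step drawn here, read from left to right, is a 1,3-dipolar cycloaddition of a nitrone to an alkyne.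

The forecaster judged the nitrone a moderately good dipole and the terminal alkyne a rather poor dipolarophile. The forecaster reasoned that the ester could not conjugate with the triple bond across its two methylene groups. The frontier orbital gap should therefore be fairly large. The alkyne would also have to bend its linear framework considerably at the transition state. The forecaster thought that the locked cyclic nitrone would help a little. The forecaster reasoned that turning the alkyne pi bond and the nitrone pi bond into two new single bonds would be strongly exothermic. It argued that the product double bond next to the ring oxygen would favour an alkyne over an alkene here. It thought that leaving out zero-point and thermal corrections would make the figure more negative still.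

Now we fix our terms at the board: the setting, unless another is named: electronic energy, ωB97M-V/def2-TZVP//B3LYP-D3(BJ)/def2-SVP, the gas phase, with a barrier measured from the separated molecules. For the climb to the saddle point, the calculation gives a 12.3 kcal/mol barrier in electronic energy above the separated molecules at ωB97M-V/def2-TZVP//B3LYP-D3(BJ)/def2-SVP in the gas phase. On that height, the blind forecast of 18.0 kcal/mol for the barrier in electronic energy above the separated molecules at ωB97M-V/def2-TZVP//B3LYP-D3(BJ)/def2-SVP in the gas phase came out 5.7 kcal/mol too high.

We can also start the count at the complex of the two partners, the minimum at the reactant end of the path. From there we write a 19.9 kcal/mol barrier in electronic energy above the complex of the two partners at ωB97M-V/def2-TZVP//B3LYP-D3(BJ)/def2-SVP in the gas phase.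

Let us ask the same question on the level that optimised the geometries. Counted from the complex of the two partners the barrier in electronic energy at B3LYP-D3(BJ)/def2-SVP in the gas phase is 9.7 kcal/mol higher than counted from the separated molecules. One caution: in a basis of this size each partner borrows the other's basis functions once the two are close, which lowers the complex and the transition state by a few kcal/mol against the separated molecules (basis-set superposition).

Next we keep the structures and change the level. With the saddle point and the minima on both sides kept as optimised at B3LYP-D3(BJ)/def2-SVP, the barrier in electronic energy above the separated molecules in the gas phase comes to 7.1 kcal/mol at B3LYP-D3(BJ)/def2-SVP, 6.8 kcal/mol at B3LYP-D3(BJ)/6-31G(d), 9.1 kcal/mol at M06-2X/6-31G(d), 13.8 kcal/mol at M06-2X/def2-TZVP and 12.3 kcal/mol at ωB97M-V/def2-TZVP. We take the comparisons one at a time. Set against B3LYP-D3(BJ)/def2-SVP, B3LYP-D3(BJ)/6-31G(d)//B3LYP-D3(BJ)/def2-SVP moves the barrier, counted from the separated molecules, by 0.3 kcal/mol: the two values count as about the same; both barriers are in electronic energy in the gas phase. The next pair reads as a change of functional: set against B3LYP-D3(BJ)/def2-SVP, M06-2X/6-31G(d)//B3LYP-D3(BJ)/def2-SVP raises the barrier, counted from the separated molecules, by 2.0 kcal/mol; both barriers are in electronic energy in the gas phase. The remaining pair is this one: set against B3LYP-D3(BJ)/def2-SVP, M06-2X/def2-TZVP//B3LYP-D3(BJ)/def2-SVP raises the barrier, counted from the separated molecules, by 6.7 kcal/mol; both barriers are in electronic energy in the gas phase.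

The continuum media come last. We begin with acetonitrile: going from the gas phase to a conductor-like polarizable continuum model of acetonitrile at B3LYP-D3(BJ)/def2-SVP, in electronic energy, raises the barrier, counted from the separated molecules, by 4.7 kcal/mol. Its second model gives a close look too: going from the gas phase to the SMD (solvation model based on density) continuum model of acetonitrile at B3LYP-D3(BJ)/def2-SVP, in electronic energy, raises the barrier, counted from the separated molecules, by 4.6 kcal/mol. Then we turn to toluene: going from the gas phase to a conductor-like polarizable continuum model of toluene at B3LYP-D3(BJ)/def2-SVP, in electronic energy, raises the barrier, counted from the separated molecules, by 2.6 kcal/mol. Its second model completes the board: going from the gas phase to the SMD (solvation model based on density) continuum model of toluene at B3LYP-D3(BJ)/def2-SVP, in electronic energy, raises the barrier, counted from the separated molecules, by 3.1 kcal/mol.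

Now we follow the step to its end. The step shows a reaction energy of -40.3 kcal/mol in electronic energy between the minima at the two ends of the path at ωB97M-V/def2-TZVP//B3LYP-D3(BJ)/def2-SVP in the gas phase. The step also shows a reaction energy of -37.6 kcal/mol in electronic energy between the minima at the two ends of the path at B3LYP-D3(BJ)/def2-SVP in the gas phase. We also have a reaction energy of -49.5 kcal/mol in electronic energy between the separate, relaxed molecules of the two sides at ωB97M-V/def2-TZVP//B3LYP-D3(BJ)/def2-SVP in the gas phase. The blind forecast of -40.0 kcal/mol for the reaction energy in electronic energy between the separate, relaxed molecules of the two sides at ωB97M-V/def2-TZVP//B3LYP-D3(BJ)/def2-SVP in the gas phase came out 9.5 kcal/mol too high.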